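`[N-:1]=[N+:3]=[O:8].CC(C)C[CH:2]=[C:4](C)C>>CC(C)C[C@@H:2]1[N:1]=[N:3][O:8][C:4]1(C)C`

`[N-:1]=[N+:3]=[O:8].CCOC(=O)[CH:2]=[C:4](C)C>>CCOC(=O)[C@H:2]1[N:1]=[N:3][O:8][C:4]1(C)C`

The two reactions shown share their class: either one, taken from left to right as drawn, is a 1,3-dipolar cycloaddition of nitrous oxide to an alkene.

The isobutyl member and the ethoxycarbonyl member share one left-hand molecule, nitrous oxide, a chain of N1, N3 and O8 with a negative formal charge on N1 and a positive one on N3. In each member the second left-hand molecule is an alkene whose double bond joins C2 to C4, with two methyl groups on C4 and one hydrogen on C2. The right-hand side of each member is a single molecule, a ring of five atoms running C2, N1, N3, O8, C4 and back to C2, with no formal charges. The right-hand side has two bonds that the left-hand side lacks: O8-C4 forms, and N1-C2 forms. O8-N3 drops to a single bond, and so does C4-C2. The one group that differs stands on C2, an atom whose bonds change. In the isobutyl member C2 carries an isobutyl group, attached through its methylene carbon; in the ethoxycarbonyl member C2 carries an ethoxycarbonyl group, attached through its carbonyl carbon. On the left-hand side the group sits on an alkene carbon; on the right-hand side it sits on the ring carbon bonded to N1 and C4.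

The four reaction energies are electronic energies, computed at B3LYP-D3(BJ)/def2-SVP; both reaction energies are defined alike: the difference between the separate, relaxed molecules of the two sides, with the left-hand side subtracted; the four numbers rest on the structures optimised in the gas phase; reaction energies are ranked with their signs, the more negative being the lower, and not ranked at 1.0 kcal/mol or less apart.

In the gas phase, -9.4 kcal/mol is computed as the reaction energy of the isobutyl member, -3.1 kcal/mol as that of the ethoxycarbonyl member, so that the isobutyl member lies 6.3 kcal/mol lower.

The isobutyl member's reaction energy in a conductor-like polarizable continuum model of toluene amounts to -11.0 kcal/mol, the ethoxycarbonyl member's to -4.3 kcal/mol; the two differ by 6.7 kcal/mol, with the isobutyl member the lower.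

The difference, the ethoxycarbonyl member's reaction energy less the isobutyl member's, is itself a reaction energy: that of a formal exchange, the ethoxycarbonyl member's reaction run forwards and the isobutyl member's run backwards.

Between the gas phase and the conductor-like model of toluene the shifts in reaction energy are -1.6 kcal/mol for the isobutyl member, -1.2 kcal/mol for the ethoxycarbonyl member; that takes the difference from +6.3 kcal/mol to +6.7 kcal/mol: a change of 0.4 kcal/mol.

In this class, where 104 pairs of 119 reactions are counted, a reaction energy shifts by 0.9 kcal/mol in the median, a difference by 0.3 kcal/mol (sizes only); eight in ten differences change by 0.6 kcal/mol at most; of 76 pairs with a lower member in the gas phase, that member is still the lower in the conductor-like model of toluene in 68, the other one in none, and the call is too close in 8; this pair was itself counted.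

In the case of one more pair from this class, take the difference in the conductor-like model of toluene to be its value in the gas phase: within 0.6 kcal/mol of that value eight times out of ten; in 68 of the 76 ranked pairs the lower member stays the same; one reaction energy alone shifts by 0.9 kcal/mol in the median, at least double the 0.3 kcal/mol of a difference; whether the continuum model is right in itself, these counts do not say.

The rule, applied to this pair, misses by 0.4 kcal/mol, within the 0.6 kcal/mol allowed; and the isobutyl member keeps the lower reaction energy from the gas phase to the conductor-like model of toluene.

How often such an estimate holds was counted on some computed cases of the class; for further cases it may hold less often.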